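What happens in this step, bond by bond, and how high is its barrier?

Look first at the groups on the reacting atoms in `C=CC[N+:8](=[CH2:1])[O-:7].c1csc([C:4]#[CH:5])c1>>C=CC[N:8]1[CH2:1][CH:5]=[C:4](c2cccs2)[O:7]1`: N8 of the nitrone carries an allyl group, and C4 of the alkyne carries a thiophene ring, joined through the ring carbon next to sulfur. As drawn, from left to right, this step is a 1,3-dipolar cycloaddition of a nitrone to an alkyne.

In `C=CC[N+:8](=[CH2:1])[O-:7]`, N8 bears the formal positive charge and a double bond to C1, a methylene end with two hydrogens, while O7 on N8 bears the formal negative charge. In `[CH:5]#[C:4]c1cccs1`, C4 is triple-bonded to C5, the terminal carbon with its one hydrogen. Two bonds form: C1-C5 joins the methylene end to the terminal alkyne carbon, and O7-C4 joins the oxygen to the substituted alkyne carbon. C1-N8 drops to a single bond, and C5-C4 drops to a double bond. The product `C=CC[N:8]1[CH2:1][CH:5]=[C:4](c2cccs2)[O:7]1` has a five-membered ring of N8, C1, C5, C4 and O7, and it carries no formal charges.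

The structures are the gas-phase ones throughout, and a solvent model is laid on them in single-point calculations; a barrier is counted from the separated molecules; one level serves throughout, B3LYP-D3(BJ)/def2-SVP, and the energies are electronic. The barrier of this step is 6.6 kcal/mol in the gas phase, 8.6 kcal/mol in a conductor-like polarizable continuum model of acetonitrile: the change of medium shifts the barrier by +2.0 kcal/mol. In the class as counted, 473 steps, the shifts centre on a median of +3.8 kcal/mol, with eight of ten inside +2.3 kcal/mol to +5.1 kcal/mol; this step is one of the counted; it lies below that span. With a further step of the class in view, the barrier in the gas phase plus 3.8 kcal/mol serves as the estimate of the one in the conductor-like model of acetonitrile; the margin on that is 1.5 kcal/mol (so far does the span reach from its median); the margin takes up the spread of the shift: how near a continuum model comes to a real solvent is another matter. On the present step 6.6 kcal/mol plus 3.8 kcal/mol comes out at 10.4 kcal/mol, while the conductor-like model of acetonitrile gives 8.6 kcal/mol, and that leaves 1.8 kcal/mol, outside the margin; had nothing been added, 2.0 kcal/mol would lie between the two.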